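Start with the groups in the step as drawn, `C/[N:8]=[C:2](\c1ccc(C(F)F)cc1)[N:5]=[N+:4]=[N-:9]>>C[n:8]1[c:2](-c2ccc(C(F)F)cc2)[n:5][n:4][n:9]1`: a methyl group sits on N8, and C2, the carbon bonded to it, bears a phenyl ring with a difluoromethyl group para to that carbon. The step drawn here, read from left to right, is an azide-tetrazole ring closure. What do you have on the left? The molecule `C/[N:8]=[C:2](/[N:5]=[N+:4]=[N-:9])c1ccc(C(F)F)cc1` is an imidoyl azide, an open-chain compound with N8 double-bonded to C2 and the azide chain attached to C2 through N5. As drawn, N4 in that chain carries a formal positive charge and the end atom N9 a formal negative one. What do you have on the right? The molecule `C[n:8]1[n:9][n:4][n:5][c:2]1-c1ccc(C(F)F)cc1` is a tetrazole, its five-membered ring made of four nitrogens and one carbon, and it is drawn with no formal charges. How far apart are the two reacting ends on the left? Three atoms lie between them: C2, N5 and N4. Which bond is new? N8-N9 forms, joining the imine nitrogen to the end of the azide chain. That new bond gives N9 a second neighbour and N8 a third. Which bond is gone? None is lost outright in the drawing, and the rest of the change lies in bond orders. Write the ring with alternating single and double bonds, and you see that N8-C2 and N5-N4 drop to single bonds while C2-N5 rises to a double bond. In this class one molecule becomes another; geometries, harmonic frequencies and energies are all computed at B3LYP-D3(BJ)/def2-SVP in the gas phase; both reaction energies are taken between the reactant and the product, each at its lowest located minimum, the reactant side's energy being taken off the product side's. In electronic energy the reaction energy is -17.9 kcal/mol, with zero-point energy -16.2 kcal/mol: this step's correction comes to +1.7 kcal/mol. Zero-point energy is what vibrations hold even at absolute zero; as many molecules leave as entered, and what changes is how stiff the vibrations are. Over 14,077 computed steps of every class in which one molecule becomes another (up to 26 non-hydrogen atoms), the median of the corrections is 0.0 kcal/mol and four in five fall between -0.9 kcal/mol and +1.8 kcal/mol; where no class is known, nothing is added to the electronic reaction energy; keep a margin of 1.8 kcal/mol. The 401 steps counted for this class have their median correction at +1.0 kcal/mol, and four in five of the corrections lie between +0.9 kcal/mol and +1.7 kcal/mol; the step told here stands at the upper end of that range. On a further step of the class the estimate of the reaction energy with zero-point energy is its electronic reaction energy plus 1.0 kcal/mol, give or take 0.7 kcal/mol, that range's farthest reach from its median; a margin here is on the correction alone, not on the reaction energy's own accuracy. This step by the coarser rule: -17.9 kcal/mol unchanged, against -16.2 kcal/mol from the calculation, a gap of 1.7 kcal/mol, inside that rule's margin of 1.8 kcal/mol. Worked with the class's median, -17.9 kcal/mol plus 1.0 kcal/mol comes to -16.9 kcal/mol, 0.7 kcal/mol from the computed -16.2 kcal/mol, inside the class's margin of 0.7 kcal/mol; of the two the class's rule lands nearer.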